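Notes to self on what "the barrier" means for this rearrangement, `CO[C:1]([O:5][C@H:2](C(=O)C(F)(F)F)[CH:6]=[CH2:9])=[CH2:3]>>CO[C:1](=[O:5])[CH2:3][CH2:9]/[CH:6]=[CH:2]\C(=O)C(F)(F)F`.

Start with what sits where in `CO[C:1]([O:5][C@H:2](C(=O)C(F)(F)F)[CH:6]=[CH2:9])=[CH2:3]`. C1 carries a methoxy group, the terminal methylene C3 and the oxygen O5. O5 is bonded to C2, a stereocentre that also holds the trifluoroacetyl group and the vinyl unit made of C6 and C9. Counting round from C3 through C1, O5, C2 and C6 to C9 gives six atoms in a row, with a double bond at each end of the chain.

Now the bookkeeping to `CO[C:1](=[O:5])[CH2:3][CH2:9]/[CH:6]=[CH:2]\C(=O)C(F)(F)F`. C3-C9 forms. O5-C2 breaks. C1-O5 rises to a double bond, which turns the ketene acetal end into a methyl ester. C2-C6 rises to a double bond next to the trifluoromethyl ketone. C3-C1 drops to a single bond, and C6-C9 drops to a single bond. At the transition state the reacting atoms form a ring of six atoms, in the boat shape, with the trifluoroacetyl carbonyl s-cis to the forming C2-C6 double bond.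

Questions before any number. How high is the saddle point above the reactant? How does that figure move when the kind of energy changes? Does the standard state matter for a step with one molecule on each side?

Convention, said once: what follows is electronic energy at ωB97M-V/def2-TZVP on geometries from B3LYP-D3(BJ)/def2-SVP in the gas phase wherever nothing else is named, with each barrier counted from the reactant at its lowest located minimum.

For the bare climb the calculation finds a barrier in electronic energy above the reactant at its lowest located minimum at ωB97M-V/def2-TZVP//B3LYP-D3(BJ)/def2-SVP in the gas phase that comes to 26.1 kcal/mol.

Next the vibrational ground level comes in, and going from electronic energy to electronic energy with zero-point energy at B3LYP-D3(BJ)/def2-SVP in the gas phase lowers the barrier, counted from the reactant at its lowest located minimum, by 1.1 kcal/mol. The optimised saddle point then stands at a barrier in electronic energy with zero-point energy above the reactant at its lowest located minimum at ωB97M-V/def2-TZVP//B3LYP-D3(BJ)/def2-SVP in the gas phase that comes to 25.0 kcal/mol.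

The enthalpy of activation is the enthalpy of the transition state minus that of the reactant, meaning the electronic gap plus the differences in zero-point and thermal terms. Computed here, going from electronic energy to enthalpy at B3LYP-D3(BJ)/def2-SVP in the gas phase lowers the barrier, counted from the reactant at its lowest located minimum, by 1.4 kcal/mol. That leaves a barrier in enthalpy above the reactant at its lowest located minimum at ωB97M-V/def2-TZVP//B3LYP-D3(BJ)/def2-SVP in the gas phase that comes to 24.7 kcal/mol.

On to free energy, where going from electronic energy to free energy (harmonic, 1 atm) at B3LYP-D3(BJ)/def2-SVP in the gas phase moves the barrier, counted from the reactant at its lowest located minimum, by 0.5 kcal/mol, which counts as about the same. In this kind the model has a barrier in free energy (harmonic, 1 atm) above the reactant at its lowest located minimum at ωB97M-V/def2-TZVP//B3LYP-D3(BJ)/def2-SVP in the gas phase that comes to 25.6 kcal/mol.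

What does the handling of the soft vibrations do? With them treated the other way, going from electronic energy to free energy (low modes after Grimme, 1 atm) at B3LYP-D3(BJ)/def2-SVP in the gas phase moves the barrier, counted from the reactant at its lowest located minimum, by 0.9 kcal/mol, which counts as about the same. The resulting value is a barrier in free energy (low modes after Grimme, 1 atm) above the reactant at its lowest located minimum at ωB97M-V/def2-TZVP//B3LYP-D3(BJ)/def2-SVP in the gas phase that comes to 25.2 kcal/mol.

Finally the standard state, and the number I will quote later is a barrier in free energy (harmonic, 1 M) above the reactant at its lowest located minimum at ωB97M-V/def2-TZVP//B3LYP-D3(BJ)/def2-SVP in the gas phase that comes to 25.6 kcal/mol.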